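`FC(F)(F)c1ccc([C:9]2=[CH:3][C@H:8]3O[C@@H:5]2[CH:2]=[CH:4]3)cc1`

Which groups sit on or next to the reacting atoms? C9 carries a phenyl ring, and that ring holds a trifluoromethyl group at its para position. C2, C3, C4, C5 and C8 each carry one hydrogen. C5 and C8 also carry the bridging oxygen, and no other labelled carbon is bonded to it. The reaction as drawn is `FC(F)(F)c1ccc([C:9]2=[CH:3][C@H:8]3O[C@@H:5]2[CH:2]=[CH:4]3)cc1>>FC(F)(F)c1ccc(-[c:9]2[cH:3][cH:8]o[cH:5]2)cc1.[CH:4]#[CH:2]`.

The step drawn here, read from left to right, is a retro-Diels-Alder loss of an alkyne from a 7-oxanorbornadiene to a furan.

How is the reactant `FC(F)(F)c1ccc([C:9]2=[CH:3][C@@H:8]3[CH:4]=[CH:2][C@H:5]2O3)cc1` put together? C5 and C8 are its two bridgeheads, and three bridges join them. One bridge is the oxygen alone. The second is C9 and C3, with C9 bonded to C5, C3 bonded to C8, and a double bond C3-C9 between them. The third is C2 and C4, with C2 bonded to C5, C4 bonded to C8, and a double bond C2-C4 between them. These six carbons form a six-membered ring, and the oxygen spans it from C5 to C8.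

Which bonds break? C8-C4 breaks and C5-C2 breaks. Those two are all the bonds lost, and no new connection between two atoms forms. Every other change is a change of bond order along a connection that stays.

What is new in the products? C2 and C4 make up the alkyne `[CH:4]#[CH:2]`, with a triple bond C2-C4 and one hydrogen on each carbon. C5, C9, C3, C8 and the oxygen make up the five-membered furan ring of `FC(F)(F)c1ccc(-[c:9]2[cH:3][cH:8]o[cH:5]2)cc1`. In that ring C8-C3 rises to a double bond, C9-C5 rises to a double bond, and C3-C9 drops to a single bond. C9 still bears the aryl group, and C5 and C8 now each bear the oxygen, one hydrogen and one ring carbon.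

In this class one molecule passes through the saddle point; level, geometries and harmonic frequencies: B3LYP-D3(BJ)/def2-SVP, gas phase; both barriers count from the reactant at its lowest located minimum. The energy that vibrations keep at absolute zero, the zero-point energy, differs between starting point and saddle point: that difference is added. This reaction's barrier: 36.8 kcal/mol in electronic energy, 33.6 kcal/mol with zero-point energy; the correction is -3.2 kcal/mol. Over 196 counted reactions of the class: a median of -2.9 kcal/mol, -3.4 kcal/mol to -2.3 kcal/mol for four in five. What to try on a further reaction of the class: take off 2.9 kcal/mol, allow a margin of 0.6 kcal/mol; at least four cases in five stayed inside that. What the median correction gives here, 33.9 kcal/mol, misses the computed 33.6 kcal/mol by 0.3 kcal/mol: inside the margin.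

How often such an estimate holds was counted on some computed cases of the class; for further cases it may hold less often.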